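A: What changes between the two sides of this step, atom by atom?

B: Start from the step as drawn: `C[C:9]#[N+:5][CH2-:4].C[C:3](C)=[N:8]CC#N>>C[C:9]1=[N:5][CH2:4][N:8](CC#N)[C:3]1(C)C`. As drawn, from left to right, this step is a 1,3-dipolar cycloaddition of a nitrile ylide to an imine. Look at the groups on the reacting atoms. In the ylide `C[C:9]#[N+:5][CH2-:4]`, C9 carries a methyl group and is joined by a triple bond to N5, which bears a formal positive charge. N5 is also bonded to C4, a methylene end with a formal negative charge. In the imine `C[C:3](C)=[N:8]CC#N`, C3 carries two methyl groups and is joined by a double bond to N8, and N8 carries a methylene group that bears a cyano group. The product `C[C:9]1=[N:5][CH2:4][N:8](CC#N)[C:3]1(C)C` is a five-membered ring of three carbons and two nitrogens. Two bonds form. C9-C3 forms between the ylide carbon with the methyl group and the imine carbon. C4-N8 forms between the methylene end and the imine nitrogen. C3-N8 drops to a single bond. The triple bond at N5 is a double bond on the product side, still to C9. Neither N5 nor C4 carries a formal charge in the product. There, C3 is bonded to two methyl groups, C9 and N8, and N8 is bonded to C3, C4 and the methylene group with the cyano group.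

A reaction energy is the difference between the separate, relaxed molecules of the two sides; the geometries come from B3LYP-D3(BJ)/def2-SVP and stay the same at both levels; the comparison is of electronic energies in the gas phase. This step's reaction energy reads -62.6 kcal/mol at B3LYP-D3(BJ)/def2-SVP and -67.2 kcal/mol at ωB97M-V/def2-TZVP: a shift of -4.6 kcal/mol. Within the class, over 45 counted steps, the median shift is -4.8 kcal/mol and eight of ten fall between -5.6 kcal/mol and -3.9 kcal/mol; among those counted, this step lies inside that span. For a further step in this class, take 4.8 kcal/mol off the value at B3LYP-D3(BJ)/def2-SVP, and the result estimates its reaction energy at ωB97M-V/def2-TZVP, usually to within 0.9 kcal/mol, as far as that span reaches from the median; the margin tells how well the one level can stand in for the other in this class, not how accurate either is. For this step the rule yields -62.6 kcal/mol less 4.8 kcal/mol, that is -67.4 kcal/mol, against -67.2 kcal/mol at ωB97M-V/def2-TZVP, 0.2 kcal/mol away, inside the margin.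

How often such an estimate holds was counted on some computed cases of the class; for further cases it may hold less often.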